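`N#C[C:4]1(C#N)[CH2:7][N:6]1c1ccc(C2CC2)cc1`

C4 carries two cyano groups, N6 carries a phenyl ring with a cyclopropyl group at its para position, and C7 is a plain methylene carbon, as the reaction shows: `N#C[C:4]1(C#N)[CH2:7][N:6]1c1ccc(C2CC2)cc1>>N#C[C-:4](C#N)[N+:6](c1ccc(C2CC2)cc1)=[CH2:7]`. As drawn, from left to right, this step is a ring opening of an aziridine to an azomethine ylide.

The reactant has a three-membered ring made of C4, C7 and N6. C4 bears no hydrogen: its four bonds go to the two cyano carbons, to C7 and to N6. C7 bears two hydrogens and is bonded to C4 and N6. N6 is a tertiary amine nitrogen, bonded to both ring carbons and to the aryl ring, and it is drawn with no charge. The cyclopropyl group stands para to N6 on the benzene ring, and it is drawn unchanged on both sides of the arrow. The two cyano groups are drawn unchanged as well.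

One ring bond goes: C4-C7 breaks. This is the carbon-carbon bond of the ring, between the carbon with the cyano groups and the methylene carbon. N6-C7 rises to a double bond. The bond from the nitrogen to the dicyano carbon stays in place, and the nitrogen keeps its aryl ring. What is new in the product is that the three-membered ring is gone: C7 is now a terminal methylene attached to N6 alone, N6 bears a formal positive charge, and C4 bears a formal negative charge beside its two cyano groups. The two formal charges sit on neighbouring atoms, and the molecule is neutral overall.

The geometries come from B3LYP-D3(BJ)/def2-SVP; the barriers, electronic energies in the gas phase, count from the reactant at its lowest located minimum. Between B3LYP-D3(BJ)/def2-SVP and B3LYP-D3(BJ)/def2-TZVP this step's barrier moves by +0.6 kcal/mol: from 24.0 kcal/mol to 24.6 kcal/mol. For that change the class's median is +0.6 kcal/mol over 57 steps computed alike; eight of ten lie between 0.0 kcal/mol and +0.6 kcal/mol; this step lies at the upper edge of that span. In eight of ten or more of these steps the class's median, added to the barrier at B3LYP-D3(BJ)/def2-SVP, gave the barrier at B3LYP-D3(BJ)/def2-TZVP to within 0.6 kcal/mol: on a next step of the class computed alike allow for that much. Tried on this step: 24.6 kcal/mol expected, 24.6 kcal/mol found at B3LYP-D3(BJ)/def2-TZVP: off by 0.0 kcal/mol, inside the allowance. B3LYP-D3(BJ)/def2-TZVP puts this step's barrier too low: on the same geometries ωB97M-V/def2-TZVP gives 32.0 kcal/mol.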